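Which groups sit on and next to the reacting atoms in `CCC[C:5]#[N+:4][S-:7].CO[C:2](C)=[CH2:1]>>CCC[C:5]1=[N:4][S:7][C@@:2](C)(OC)[CH2:1]1`? The nitrile sulfide `CCC[C:5]#[N+:4][S-:7]` carries an unbranched propyl group on C5. C5 is joined by a triple bond to N4, and N4 is joined to S7. As drawn, N4 bears a formal positive charge and S7 a formal negative charge, and neither of these two atoms carries any further group. The alkene `[CH2:1]=[C:2](C)OC` has a double bond between C1 and C2. C1 is a methylene end with two hydrogens. C2 bears a methyl group and a methoxy group, and it has no hydrogen.

What kind of step do these two molecules undergo?

As drawn, from left to right, this step is a 1,3-dipolar cycloaddition of a nitrile sulfide to an alkene.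

Which bonds form between the two molecules? Two bonds form. C5-C1 forms and joins the carbon with the propyl group to the methylene end. S7-C2 forms and joins the sulfur to the carbon with the methyl and methoxy groups.

What happens to the bonds already present? C5-N4 drops to a double bond. C1-C2 drops to a single bond. The drawn structures show no bond breaking outright, and every atom of both molecules stays in the product.

What does the product look like? The product `CCC[C:5]1=[N:4][S:7][C@@:2](C)(OC)[CH2:1]1` holds a five-membered ring of three carbons, one nitrogen and one sulfur. Going round it, C5 is bonded to N4, N4 to S7, S7 to C2, C2 to C1, and C1 back to C5. N4 and S7 are neutral as drawn, so the two formal charges of the nitrile sulfide are gone.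

Where do the groups end up? The propyl group stays on C5, now a ring carbon with a double bond to N4. C1 is a ring methylene between C5 and C2. C2 now carries four different neighbours: the methyl group, the methoxy group, S7 and C1. It is a stereocentre, drawn with one defined configuration. The methoxy group and the sulfur thus share one carbon in the product, and the methylene stands next to the carbon with the propyl group.

At B3LYP-D3(BJ)/def2-SVP in the gas phase: electronic energies, counted from the complex of the two partners; a bond's progress is the share made of its change in Wiberg bond order between the path's two ends.

The step has a barrier of 12.3 kcal/mol and a reaction energy of -33.8 kcal/mol.

At the saddle point C5-C1 measures 2.16 Å (bond order 0.33) and S7-C2 measures 3.06 Å (bond order 0.16).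

The 410 steps of its class, computed alike, have a median of 27% for how far the two forming bonds have come at the saddle point, and eight of ten lie between 22% and 32%; here it is 25% on the mean: this step lies inside that span.

Of these steps the half with a reaction energy of -33.6 kcal/mol or under has its saddle points at a median of 26%, the other half at 29%: in this class the bonds have come less far at the saddle points of the more downhill steps; this step is of the more downhill half.

Three classes computed alike, in the order of their median reaction energies, each with that median and with the median of how far the bonds have come at its saddle points: this step's own class, 410 steps: -33.6 kcal/mol, 27%; 614 steps of the kind a hetero-Diels-Alder reaction of a diene with a heterodienophile: -15.4 kcal/mol, 43%; 158 steps of the kind a loss of carbon monoxide from a furan-2,3-dione to an alpha-oxoketene: +18.8 kcal/mol, 69%.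

On a next step of this step's class allow for 5 points to either side of the class's median: eight of ten or more of its steps lie within that; less far the more downhill that next step is. With the geometries unchanged, a better level, ωB97M-V/def2-TZVP, gives this step a barrier of 17.1 kcal/mol and a reaction energy of -41.1 kcal/mol. At ωB97M-V/def2-TZVP the median reaction energy for this step's class would be about -44 kcal/mol in place of -33.6 kcal/mol.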